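`CC(=O)c1cc(C)[c:4]([N:7]=[N+:3]=[N-:5])[n:9]c1>>CC(=O)c1cc(C)[c:4]2[n:9](c1)[n:5][n:3][n:7]2`
`CCOc1cc(C)[c:4]([N:7]=[N+:3]=[N-:5])[n:9]c1>>CCOc1cc(C)[c:4]2[n:9](c1)[n:5][n:3][n:7]2`
As drawn, from left to right, either reaction is an azide-tetrazole ring closure.

One group separates the two: the acetyl member has an acetyl group on the ring, bound through its carbonyl carbon, and the ethoxy member has an ethoxy group at that same position, bound through its oxygen. The rest of the drawing is shared. Each reactant is a pyridine, a six-membered aromatic ring holding one nitrogen. That ring nitrogen is N9, and its neighbour C4 carries the azide, attached through N7. The azide chain runs N7, N3, N5, with the formal positive charge on N3 and the formal negative charge on the end nitrogen N5. A methyl group stands on the ring carbon on the other side of C4. In both members the end of the chain bonds to the ring nitrogen: N9-N5 forms, and no drawn bond breaks. The changed group sits on a ring carbon that is neither a reacting atom nor next to one: it is two ring bonds from N9 and three from C4. Each product is bicyclic, a five-membered tetrazole ring fused to a six-membered ring. The tetrazole ring is made up of C4, N7, N3, N5 and N9, and the changed group stays where it was on the other ring.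

Which barrier is the lower is said only for gaps over 1.0 kcal/mol; either member's barrier starts from the reactant at its lowest located minimum; each structure is the one optimised at B3LYP-D3(BJ)/def2-SVP, whatever the level of its energy; the kind of energy and the medium stay the same throughout: electronic energy, in the gas phase.

The acetyl member's barrier stands at 23.1 kcal/mol and the ethoxy member's at 24.3 kcal/mol at M06-2X/def2-TZVP: the two lie 1.2 kcal/mol apart, and the acetyl member has the lower barrier.

The barriers at ωB97M-V/def2-TZVP are 19.7 kcal/mol for the acetyl member and 20.8 kcal/mol for the ethoxy member; the acetyl member's is the lower by 1.1 kcal/mol.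

Between M06-2X/def2-TZVP and ωB97M-V/def2-TZVP the two barriers move by -3.4 kcal/mol (the acetyl member) and -3.5 kcal/mol (the ethoxy member); taken as the ethoxy member's barrier less the acetyl member's, the gap is +1.2 kcal/mol at M06-2X/def2-TZVP and +1.1 kcal/mol at ωB97M-V/def2-TZVP, a move of 0.1 kcal/mol.

Taking the counted pairs of the class together, 461 pairs of 406 reactions, 3.5 kcal/mol is the median size of a barrier's move and 0.1 kcal/mol that of a gap's; eight of ten gaps move by 0.1 kcal/mol or less; the order that is called at M06-2X/def2-TZVP, in 63 pairs, stands at ωB97M-V/def2-TZVP in 56, is turned round in none and is too close to call in 7; the class's count takes in this pair too.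

As for a further pair of this class, the gap at ωB97M-V/def2-TZVP is usually found within 0.1 kcal/mol of the gap at M06-2X/def2-TZVP; the barriers themselves move at least twice as far: 3.5 kcal/mol in the median against 0.1 kcal/mol; none of these numbers says how accurate either level is.

Here the gap moves by 0.1 kcal/mol, which is within the allowance of 0.1 kcal/mol; the pair's order holds: the acetyl member has the lower barrier at M06-2X/def2-TZVP and at ωB97M-V/def2-TZVP.

How often such an estimate holds was counted on some computed cases of the class; for further cases it may hold less often.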